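Student: How high is the barrier when propene inserts into the carbon-nitrogen bond of this amidrazone, and what does the saddle point look like?

Let me begin with what a forecaster could see, and what not. It saw the two reactants, `C[CH:4]=[CH2:1]` and `[H]/N=[CH:8]\[NH:3]N`, and the single product, `[H]/N=[CH:8]\[CH2:1][CH:4](C)[NH:3]N`. It was told which bonds change. It saw no energy, no distance and no bond order. Read the drawings yourself before we go on. C1-C8 forms and C4-N3 forms, while N3-C8 breaks. C4-C1, drawn double in propene, drops to a single bond in the product. The four reacting atoms C1, C4, N3 and C8 make up a ring of four atoms at the transition state. C4 bears the methyl group, C8 bears the imino nitrogen, and N3 bears a second nitrogen.

Now the reasoning from the structures alone. The forecaster reasoned that an exchange of bonds around a four-membered ring would have poor orbital overlap, so that the barrier should be very high. It thought that the imino nitrogen could steady positive character on C8 and that the second nitrogen could help N3 carry negative character. The forecaster judged that this help would soften the barrier only slightly, and it expected the gas phase to offer nothing for separated charge. The forecaster argued that one carbon-nitrogen bond would be traded for another of like strength, and it expected a product only somewhat more stable than the reactants. The forecaster concluded that the transition state should therefore be central. It expected the forming C4-N3 contact to be slightly longer than the breaking N3-C8 bond, and it guessed roughly equal lengths for the two.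

Next, the geometry. The calculation gives 1.87 Å for C1-C8 and 1.94 Å for C4-N3 and 1.56 Å for N3-C8 at the transition state. To say how much each bond has changed we need a definition: the bond orders are of Wiberg's kind, in the IAO basis and the charges are IAO charges, at B3LYP-D3(BJ)/def2-SVP on the data set's geometries. With that in hand, C1-C8 stands at 55% of its change in bond order at the transition state, and C4-N3 stands at 47% of its change in bond order. For the breaking bond, N3-C8 stands at 31% of its change in bond order. The calculation also gives a C4-C1 bond order of 1.24 for the former double bond of propene. Over the whole ring, on average the three forming and breaking bonds stand at 44% of their change in bond order.

Then the energies, and a word on what they mean: unless something else is named, an energy here is an electronic energy at B3LYP-D3/TZVP in the gas phase, and a barrier is counted from the separate reactants, each as the data set optimised it on its own. The energies are the RGD1 data set's own, at B3LYP-D3/TZVP; the set assigned the saddle point to this reaction with a trained classifier and reports no path followed from it at a DFT level; bond orders and charges are ours, at B3LYP-D3(BJ)/def2-SVP on the data set's geometries. For the forward step the calculation gives a barrier of 58.3 kcal/mol in electronic energy at B3LYP-D3/TZVP in the gas phase (above the separate reactants, each as the data set optimised it on its own). Between the two sides it gives a reaction energy of -11.1 kcal/mol in electronic energy at B3LYP-D3/TZVP in the gas phase (between the molecules of the two sides, each as the data set optimised it on its own). For the way back it gives a 69.4 kcal/mol reverse barrier in electronic energy at B3LYP-D3/TZVP in the gas phase (above the product as the data set optimised it on its own).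

Now we can go through the guesses one at a time. On the height of the barrier: the blind forecast of 52.0 kcal/mol for the barrier in electronic energy at B3LYP-D3/TZVP in the gas phase (above the separate reactants, each as the data set optimised it on its own) came out 6.3 kcal/mol too low. On where the saddle point stands: the blind forecast that the transition state would be central holds: the saddle point is central. On the forming carbon-nitrogen contact: the blind forecast of 2.05 Å for C4-N3 at the transition state came out 0.11 Å too long, which counts as a hit. On the breaking carbon-nitrogen bond: the forecast of 1.95 Å for N3-C8 came out 0.39 Å too long.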